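The methyl member is drawn as `C[N:7]=[N+:3]=[N-:9].CC[C:1](C)=[CH2:5]>>CC[C@:1]1(C)[N:7](C)[N:3]=[N:9][CH2:5]1`, and the methoxymethyl member as `COC[N:7]=[N+:3]=[N-:9].CC[C:1](C)=[CH2:5]>>CC[C@:1]1(C)[N:7](COC)[N:3]=[N:9][CH2:5]1`. The two reactions shown share their class: either one, taken from left to right as drawn, is a 1,3-dipolar cycloaddition of an azide to an alkene.

Both members take the same alkene, in which C1 bears a methyl and an ethyl group and is double-bonded to the methylene carbon C5. On the left-hand side of each reaction stand two separate molecules: this alkene and an azide with the nitrogen chain N7, N3, N9, which carries a formal positive charge on N3 and a formal negative charge on N9. On the right-hand side stands one molecule without formal charges, a five-membered ring of C1, N7, N3, N9 and C5. In both members, the new bonds on the right-hand side are N7-C1 and N9-C5. No connection between two atoms is gone as drawn: C1-C5 drops to a single bond, and N7-N3 drops to a single bond. The one group that is changed stands on N7: a methyl group in the methyl member, a methoxymethyl group in the methoxymethyl member. On the left-hand side it sits on the end nitrogen of the azide, on the right-hand side on a ring nitrogen, and on each side N7 is an atom whose bonds change. In the methoxymethyl member, the oxygen stands on the methylene carbon of the group, one atom away from N7.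

The four reaction energies are electronic energies, computed for the gas phase; for both members the reaction energy is taken between the separate, relaxed molecules of the two sides, right-hand side less left-hand side; the structures of reactants and products were optimised once, at B3LYP-D3(BJ)/def2-SVP, and both levels use them; reaction energies are ranked with their signs, the more negative being the lower, and not ranked at 1.0 kcal/mol or less apart. For the reaction energy at B3LYP-D3(BJ)/def2-SVP the calculation returns -28.3 kcal/mol for the methyl member and -30.4 kcal/mol for the methoxymethyl member; the two differ by 2.1 kcal/mol, with the methoxymethyl member the lower. The methyl member has a reaction energy of -21.4 kcal/mol at B3LYP-D3(BJ)/def2-TZVP, the methoxymethyl member one of -22.3 kcal/mol; neither is named as the lower, since 0.9 kcal/mol is too close to call. The difference, the methoxymethyl member's reaction energy less the methyl member's, is what a formal exchange would cost or give: the methoxymethyl member's reaction forwards together with the methyl member's backwards. Putting B3LYP-D3(BJ)/def2-TZVP in place of B3LYP-D3(BJ)/def2-SVP shifts the methyl member's reaction energy by +6.9 kcal/mol and the methoxymethyl member's by +8.1 kcal/mol; the difference reads -2.1 kcal/mol at B3LYP-D3(BJ)/def2-SVP and -0.9 kcal/mol at B3LYP-D3(BJ)/def2-TZVP and so changes by 1.2 kcal/mol. The count for this class covers 490 pairs built from 505 reactions: the median sizes are 6.8 kcal/mol for the shift of a reaction energy and 0.4 kcal/mol for the change of a difference; in eight pairs out of ten the change stays at 0.9 kcal/mol or less; a lower member can be named at B3LYP-D3(BJ)/def2-SVP in 350 pairs: at B3LYP-D3(BJ)/def2-TZVP the same member is lower in 299, the other in 1, and the call is too close in 50; this pair was itself counted. If a further pair from the class is to be judged, no correction is applied: the difference at B3LYP-D3(BJ)/def2-SVP is taken over at B3LYP-D3(BJ)/def2-TZVP, and eight times out of ten that misses by 0.9 kcal/mol or less; in 299 of the 350 ranked pairs the lower member stays the same; for a single reaction energy the median shift is 6.8 kcal/mol, two times the difference's 0.4 kcal/mol or more; the accuracy of either level is not what these counts test. For this pair the rule is off by 1.2 kcal/mol, a miss outside the 0.9 kcal/mol that covers eight pairs in ten; the ranking that can be given at B3LYP-D3(BJ)/def2-SVP, with the methoxymethyl member lower, is too close to call at B3LYP-D3(BJ)/def2-TZVP.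

How often such an estimate holds was counted on some computed cases of the class; for further cases it may hold less often.

On the same geometries the more reliable ωB97M-V/def2-TZVP gives reaction energies of -31.3 kcal/mol for the methyl member and -32.2 kcal/mol for the methoxymethyl member.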